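What could the forecaster see, and what not? It had the two drawn structures, the list of bonds that change, the method and the medium. It had no energy, no length and no bond order from the calculation.

What do the drawings show? The reactant is `N[C:9](N)=[N:8][C:6](N)(O)[NH2:4]` and the product is `N[C:9](N)(/[N:8]=[C:6](/N)O)[NH2:4]`. In the reactant the amino nitrogen N4 is bonded to C6, which also carries a second amino group, a hydroxyl group and N8. C9 carries two amino groups and is drawn with a double bond to N8. In the product N4 is bonded to C9. So C9-N4 forms and C6-N4 breaks. Between the two drawings C9-N8 drops to a single bond, and C6-N8 rises to a double bond. The four reacting atoms C6, N8, C9 and N4 make a ring of four at the saddle point.

How did the forecaster reason toward a barrier? The forecaster pictured N4 as partly detached from one carbon and partly attached to the other inside that small ring. It reasoned that the lone pair on N4 would attack C9, and that the lone pair on N8 would help C6 become trigonal. The forecaster judged a four-centred arrangement with a neutral, weakly electrophilic acceptor carbon to be costly, so it expected a high barrier.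

How did it reason toward the look of the saddle point? The forecaster thought that the two sides should lie close in energy, each with one trigonal carbon and one tetrahedral carbon bearing heteroatoms. From a nearly even exchange it expected a central transition state. Both partial bonds should be strongly stretched, it reasoned, and the breaking one should be marginally the longer.

What geometry does the calculation give? The saddle point has C9-N4 at 1.66 Å and C6-N4 at 1.69 Å at the transition state. For what follows, the bond orders are of Wiberg's kind, in the IAO basis and the charges are IAO charges, at B3LYP-D3(BJ)/def2-SVP on the data set's geometries. The calculation gives a bond order of 0.70 for C9-N4 at the transition state and a bond order of 0.64 for C6-N4. For the two bonds to N8 it gives a bond order of 1.08 for C9-N8 and a bond order of 1.24 for C6-N8. On how far each has come: C9-N4 stands at 71% of its change in bond order, and C6-N4 stands at 34% of its change in bond order. As an average, the two forming and breaking bonds have made 52% of their change in bond order on average.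

How high is the step? For the energies, the level is B3LYP-D3/TZVP in the gas phase and the energies are given in electronic energy, unless something else is named; a barrier is counted from the reactant as the data set optimised it on its own. The energies are the RGD1 data set's own, at B3LYP-D3/TZVP; the set assigned the saddle point to this reaction with a trained classifier and reports no path followed from it at a DFT level; bond orders and charges are ours, at B3LYP-D3(BJ)/def2-SVP on the data set's geometries. The calculation gives a barrier of 53.6 kcal/mol in electronic energy at B3LYP-D3/TZVP in the gas phase (above the reactant as the data set optimised it on its own). Between the two sides it gives a reaction energy of 9.1 kcal/mol in electronic energy at B3LYP-D3/TZVP in the gas phase (between the molecules of the two sides, each as the data set optimised it on its own). At this level the calculation makes the step more uphill than the forecaster's guess of a nearly even exchange. For the way back it gives a reverse barrier of 44.5 kcal/mol in electronic energy at B3LYP-D3/TZVP in the gas phase (above the product as the data set optimised it on its own).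

What became of the guesses? On the height: the blind forecast of 42.0 kcal/mol for the barrier in electronic energy at B3LYP-D3/TZVP in the gas phase (above the reactant as the data set optimised it on its own) came out 11.6 kcal/mol too low. On the place of the saddle point between the two sides: the blind forecast that the transition state would be central holds: the transition state is central. On the new bond: the blind forecast of 2.00 Å for C9-N4 at the transition state came out 0.34 Å too long. On the old bond: the forecast of 2.05 Å for C6-N4 came out 0.36 Å too long.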